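`COC/[CH:2]=[CH:4]/[CH:6]=[CH2:7].O=C[C:8](F)=[CH2:5]`

Six reacting atoms, C2, C4, C6, C7, C8 and C5, form the ring in which the bonds change at the saddle point of this step, drawn from left to right as `COC/[CH:2]=[CH:4]/[CH:6]=[CH2:7].O=C[C:8](F)=[CH2:5]>>COC[C@H:2]1[CH:4]=[CH:6][CH2:7][C@:8](F)(C=O)[CH2:5]1`. As drawn, from left to right, this step is a Diels-Alder reaction.

The structures show what has to happen. One molecule is a chain of four carbons from C2 to C7 with two double bonds, and C2 carries the methoxymethyl group. The other holds one double bond between C8 and C5, and C8 carries both the fluorine and the formyl group. Two bonds form: C7-C8 forms and C2-C5 forms. C6-C4 rises to a double bond, while C7-C6 drops to a single bond, C4-C2 drops to a single bond and C8-C5 drops to a single bond. A ring of six carbons closes in the drawn product, with the methoxymethyl group on C2 and the fluorine and the formyl group on C8.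

The transition state is exo, with the formyl group as the reference group, and s-cis. The saddle point and the minima on both sides were optimised at B3LYP-D3(BJ)/def2-SVP in gas phase. Every other level here is a single point on those geometries: the atoms keep their positions and the energy alone is evaluated anew. What follows concerns this one saddle point and these three levels, and it names no level as the right one.

How high is the barrier, how much energy separates the two sides of the equation, and how far do these numbers differ from level to level? Energies are given in electronic energy at B3LYP-D3(BJ)/def2-SVP in the gas phase and a barrier is counted from the separated molecules, unless something else is named. The calculation gives a barrier of 9.0 kcal/mol in electronic energy above the separated molecules at B3LYP-D3(BJ)/def2-SVP in the gas phase. Between the two sides of the equation stands a reaction energy that comes to -46.3 kcal/mol in electronic energy between the separate, relaxed molecules of the two sides at B3LYP-D3(BJ)/def2-SVP in the gas phase.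

The next single point stands on the same structures. For the climb to the saddle point, this single point yields a barrier of 13.1 kcal/mol in electronic energy above the separated molecules at M06-2X/6-311+G(d,p)//B3LYP-D3(BJ)/def2-SVP in the gas phase. For the two sides of the equation, it yields a reaction energy that comes to -48.7 kcal/mol in electronic energy between the separate, relaxed molecules of the two sides at M06-2X/6-311+G(d,p)//B3LYP-D3(BJ)/def2-SVP in the gas phase. In electronic energy in the gas phase, the change from B3LYP-D3(BJ)/def2-SVP to M06-2X/6-311+G(d,p)//B3LYP-D3(BJ)/def2-SVP raises the barrier, counted from the separated molecules, by 4.1 kcal/mol.

One further single point stands on those structures as well. Here the climb comes out as a barrier of 17.1 kcal/mol in electronic energy above the separated molecules at ωB97X-D/def2-TZVP//B3LYP-D3(BJ)/def2-SVP in the gas phase. The two sides of the equation stand at a reaction energy that comes to -46.3 kcal/mol in electronic energy between the separate, relaxed molecules of the two sides at ωB97X-D/def2-TZVP//B3LYP-D3(BJ)/def2-SVP in the gas phase. In electronic energy in the gas phase, the change from B3LYP-D3(BJ)/def2-SVP to ωB97X-D/def2-TZVP//B3LYP-D3(BJ)/def2-SVP raises the barrier, counted from the separated molecules, by 8.1 kcal/mol.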